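`CC(=O)[N-:7]/[N+:5](C)=[N:4]/C(F)(F)F.C[CH:8]=[CH2:9]`

Which bonds have to be made here, from N4 to what and from N7 to what? You read them off the reaction as drawn: `CC(=O)[N-:7]/[N+:5](C)=[N:4]/C(F)(F)F.C[CH:8]=[CH2:9]>>CC(=O)[N:7]1[N:5](C)[N:4](C(F)(F)F)[CH2:9][C@@H:8]1C`. As drawn, from left to right, this step is a 1,3-dipolar cycloaddition of an azimine to an alkene.

Start with the azimine, a chain of three nitrogens. N7, at one end, carries an acetyl group and the formal negative charge. N5, in the middle, carries a methyl group and the formal positive charge, and a double bond joins it to N4. N4, at the other end, carries a trifluoromethyl group. What does the alkene bring? Propene offers C8, which bears a methyl group, and C9, its methylene end, and a double bond joins the two. So here is the answer to the opening question: N4-C9 forms and N7-C8 forms. And what becomes of the two double bonds? N4-N5 drops to a single bond, and C9-C8 drops to a single bond. In the product you find a five-membered ring of N7, N5, N4, C9 and C8, with no formal charge on any nitrogen, and C8 is drawn as a stereocentre with a defined configuration.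

Every barrier is taken from the separated molecules; all barriers rest on electronic energies from B3LYP-D3(BJ)/def2-SVP; no structure was relaxed in a solvent model: each such model acts on the gas-phase geometries as they are. This step's numbers are for its exo transition state. For this step the calculation gives a barrier of 9.5 kcal/mol in a conductor-like polarizable continuum model of acetonitrile and of 8.9 kcal/mol in the SMD (solvation model based on density) continuum model of acetonitrile; that makes a shift of -0.6 kcal/mol. Among the steps counted for the class, 224 in all, the barrier shifts by a median of -0.7 kcal/mol, in eight of ten steps by -1.2 kcal/mol to -0.3 kcal/mol; this step, itself counted, lies within that span. If a further step of this class is in question, take 0.7 kcal/mol off the value in the conductor-like model of acetonitrile, and the result estimates that step's barrier in the SMD model of acetonitrile, in most cases within 0.5 kcal/mol (so far does the span reach from its median); the margin takes up the spread of the shift: how near a continuum model comes to a real solvent is another matter; more than half of the median shift is margin here (0.5 kcal/mol of 0.7 kcal/mol): the direction carries to a further step, the size much less so. This step's barrier by the rule is 9.5 kcal/mol less 0.7 kcal/mol, which is 8.8 kcal/mol, while the SMD model of acetonitrile gives 8.9 kcal/mol; the two lie 0.1 kcal/mol apart, inside the margin; without the 0.7 kcal/mol of the rule the gap is 0.6 kcal/mol.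

How often such an estimate holds was counted on some computed cases of the class; for further cases it may hold less often.

On the same geometries the more reliable ωB97M-V/def2-TZVP puts this step's gas-phase barrier 7.8 kcal/mol higher than B3LYP-D3(BJ)/def2-SVP does.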